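`C/[N:3]=[C:4](\C)[C:8](=[O:2])[NH:9]C>>C[N:3]([C:4](C)=[C:8]=[O:2])[NH:9]C` The starting material as drawn is an imine with a methyl group on nitrogen and one on carbon, and that carbon also carries a secondary amide. The product is a ketene whose substituted carbon bears a hydrazine unit. One bond forms, N9-N3, and one bond breaks, N9-C8.

Atom by atom, the IAO charge, at B3LYP-D3(BJ)/def2-SVP, in e at the reactant end of the path, then at the transition state, then at the product end: N9 -0.31, -0.15, -0.29; C8 0.39, 0.32, 0.37; C4 0.14, -0.09, -0.09; N3 -0.28, -0.15, -0.13; O2 -0.50, -0.50, -0.29.

N9 is the amide nitrogen, carrying a hydrogen and a methyl group, and it changes partners from the carbonyl carbon to the imine nitrogen; N9 is more positive at the transition state than at either end of the path: by 0.16 e than at the reactant end, by 0.14 e than at the product end. C4 is the imine carbon, which holds a methyl group and sits between the imine nitrogen and the carbonyl carbon; on the way to the transition state C4 has become more negative by 0.23 e: the largest such shift among the labelled atoms.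

Again reactant end, transition state, product end of the path: the Wiberg orders (IAO basis, at B3LYP-D3(BJ)/def2-SVP) of the bonds that change: N9-N3 0.04, 0.64, 1.00; N9-C8 1.25, 0.80, 0.04; C8-C4 0.94, 1.37, 1.64; C8-O2 1.66, 1.64, 2.01; C4-N3 1.87, 1.18, 1.00.

N9-N3 joins the two nitrogen atoms of the hydrazine unit, and N9-C8 is the amide link to the carbonyl carbon; of the bonds that form or break, N9-N3, which forms, has come furthest at the transition state, 63% of its change in bond order, and N9-C8, which breaks, least, 38%. Over the bonds that form or break (N9-N3 and N9-C8), and not over those that only change their order, the synchronicity at the transition state comes to 0.75; at 1 all of them would have gone through the same share of their change in bond order.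

Added up over the changing bonds that end at one atom, the Wiberg orders at the reactant end of the path, at the transition state and at the product end come to: N9 (N9-N3 and N9-C8): 1.29, 1.44, 1.04, highest at the transition state; C4 (C8-C4 and C4-N3): 2.81, 2.55, 2.64, at the transition state neither lowest nor highest by as much as 0.10. Where a labelled nitrogen or oxygen atom with two or more changing bonds is more positive at the transition state than at either end of the path, the sum of these bonds' orders is highest at the transition state, by 0.10 or more against both ends, in 97 of every 100 such atoms in the steps computed for this set as this one was, neither highest nor lowest by that much in 2, and lowest in 1; N9 belongs to the 97 with the highest sum at the transition state.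

For the transfer of the methylamino group N9 from the carbonyl carbon to the imine nitrogen, the calculation gives a barrier of 92.0 kcal/mol in electronic energy above the minimum at the reactant end of the path at ωB97M-V/def2-TZVP//B3LYP-D3(BJ)/def2-SVP in the gas phase.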